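How high is the barrier of this step, when I keep seeing different numbers for one and the same saddle point?

Let us begin with the drawing: `[CH:9]#[N+:4][NH-:5].COC(=O)C[C:2]#[CH:8]>>COC(=O)C[c:2]1[nH:5][n:4][cH:9][cH:8]1`. On the left, C9 carries one hydrogen and is joined to N4, which bears the formal positive charge. N5 sits at the other end of that chain, with one hydrogen and the formal negative charge. In the second molecule, C8 carries a hydrogen, and C2 carries a methylene group that leads on to the methyl ester. Two bonds form, C9-C8 and N5-C2. At the transition state the reacting atoms make up a ring of five atoms.

The step drawn here, read from left to right, is a 1,3-dipolar cycloaddition of a nitrile imine to an alkyne.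

From the structures alone, the forecaster reasoned that an ester group one methylene removed from the triple bond should neither raise nor lower the barrier much. It reasoned that an unsubstituted dipole should have high-lying orbitals and a low barrier. The forecaster argued that two pi bonds would give way to two sigma bonds. It expected a charge-separated dipole to become a heterocycle, and it expected a strongly downhill step.

Before we can put a value on the barrier, we have to agree on what we count. From here on, what follows is electronic energy at ωB97M-V/def2-TZVP on geometries from B3LYP-D3(BJ)/def2-SVP in the gas phase, with each barrier counted from the separated molecules, wherever nothing else is named. On that footing, the calculation finds a 6.7 kcal/mol barrier at ωB97M-V/def2-TZVP//B3LYP-D3(BJ)/def2-SVP in the gas phase, in electronic energy, above the separated molecules. The blind forecast of 11.0 kcal/mol for the barrier in electronic energy above the separated molecules at ωB97M-V/def2-TZVP//B3LYP-D3(BJ)/def2-SVP in the gas phase proved 4.3 kcal/mol too high.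

Now keep the saddle point where it is and change the kind of energy, one term at a time. Zero-point energy is the vibrational energy that a molecule keeps even at absolute zero. Including it brings us to an 8.4 kcal/mol barrier at ωB97M-V/def2-TZVP//B3LYP-D3(BJ)/def2-SVP in the gas phase, in electronic energy with zero-point energy, above the separated molecules. The next stop on our way is a 7.6 kcal/mol barrier at ωB97M-V/def2-TZVP//B3LYP-D3(BJ)/def2-SVP in the gas phase, in enthalpy, above the separated molecules. Free energy then comes in, with a 20.3 kcal/mol barrier at ωB97M-V/def2-TZVP//B3LYP-D3(BJ)/def2-SVP in the gas phase, in free energy (harmonic, 1 atm), above the separated molecules. A different treatment of the low modes yields a 20.5 kcal/mol barrier at ωB97M-V/def2-TZVP//B3LYP-D3(BJ)/def2-SVP in the gas phase, in free energy (low modes after Grimme, 1 atm), above the separated molecules. With the other standard state, the calculation arrives at an 18.4 kcal/mol barrier at ωB97M-V/def2-TZVP//B3LYP-D3(BJ)/def2-SVP in the gas phase, in free energy (harmonic, 1 M), above the separated molecules, and for the low-mode treatment at an 18.6 kcal/mol barrier at ωB97M-V/def2-TZVP//B3LYP-D3(BJ)/def2-SVP in the gas phase, in free energy (low modes after Grimme, 1 M), above the separated molecules.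

There is one more choice to make, and that is where the count starts. Until now every count began at the separated molecules. The two partners can also meet in a complex, and that complex is a starting point of its own. Counted from there, the calculation has a 13.0 kcal/mol barrier at ωB97M-V/def2-TZVP//B3LYP-D3(BJ)/def2-SVP in the gas phase, in electronic energy, above the complex of the two partners. The free-energy counterpart is a 14.4 kcal/mol barrier at ωB97M-V/def2-TZVP//B3LYP-D3(BJ)/def2-SVP in the gas phase, in free energy (low modes after Grimme, 1 atm), above the complex of the two partners.

That leaves the place where the step leads, the product with its finished ring.

The path has a reaction energy of -108.6 kcal/mol at ωB97M-V/def2-TZVP//B3LYP-D3(BJ)/def2-SVP in the gas phase, in electronic energy, between the minima at the two ends of the path. The two sides have a reaction energy of -114.9 kcal/mol at ωB97M-V/def2-TZVP//B3LYP-D3(BJ)/def2-SVP in the gas phase, in electronic energy, between the separate, relaxed molecules of the two sides. The blind forecast of -82.0 kcal/mol for the reaction energy in electronic energy between the separate, relaxed molecules of the two sides at ωB97M-V/def2-TZVP//B3LYP-D3(BJ)/def2-SVP in the gas phase proved 32.9 kcal/mol too high.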